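The forecaster could see the drawn reaction, `C=[CH:6][C:1](C)(C)[C:3](=O)[NH2:5]>>C[C:1](C)=[C:3]=O.C=[CH:6][NH2:5]`, together with the bonds that change, the level and the medium. It could see no number of the calculation.

What do the structures show? The single reactant is `C=[CH:6][C:1](C)(C)[C:3]([NH2:5])=O`. C1 is a quaternary carbon: it bears two methyl groups, the vinyl group through C6, and the amide carbon C3. C3 carries the oxygen and N5. The products are the ketene `C[C:1](C)=[C:3]=O` and the enamine `C=[CH:6][NH2:5]`. N5-C6 forms, C1-C6 breaks and C3-N5 breaks, while C1-C3 rises to a double bond. The vinyl group thus passes from C1 to N5, and the four atoms C1, C3, N5 and C6 make up the ring of the transition state.

How costly should such a step be? The forecaster reasoned that a four-center transition state would be electronically poor. It argued that C6 would have to loosen its bond to C1 and engage the nitrogen lone pair in the same motion. The forecaster thought the amide nitrogen a weak nucleophile because its lone pair would be tied up with the carbonyl. The two methyl groups on C1 were thought to help a little by stabilizing the developing cumulene carbon. The forecaster concluded that the step should be costly.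

Where should the transition state lie? The forecaster reasoned that a stable amide would be giving way to a ketene and an enamine. It concluded that the transition state should resemble the products and be late. The forecaster expected C1-C6 to be well on its way to broken and N5-C6 to be fairly well formed. It guessed distances to match: a long C1-C6 and a somewhat shorter N5-C6.

How high is the step? The level is ωB97M-V/def2-TZVP//B3LYP-D3(BJ)/def2-SVP in the gas phase and the energies are given in electronic energy, unless something else is named; a barrier is counted from the minimum at the reactant end of the path. For the whole step the calculation reports a 39.5 kcal/mol reaction energy in electronic energy between the minima at the two ends of the path at ωB97M-V/def2-TZVP//B3LYP-D3(BJ)/def2-SVP in the gas phase. The climb to the saddle point comes out as a 90.1 kcal/mol barrier in electronic energy above the minimum at the reactant end of the path at ωB97M-V/def2-TZVP//B3LYP-D3(BJ)/def2-SVP in the gas phase; the blind forecast of 72.0 kcal/mol for the barrier in electronic energy above the minimum at the reactant end of the path at ωB97M-V/def2-TZVP//B3LYP-D3(BJ)/def2-SVP in the gas phase was 18.1 kcal/mol too low.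

What becomes of the bond at C1? The vinyl carbon begins with C1-C6 measuring 1.51 Å at the reactant end of the path. The calculation then has C1-C6 measuring 1.85 Å at the transition state; the forecast of 2.25 Å for C1-C6 was 0.40 Å too long.

And the new bond at nitrogen? The optimised saddle structure has N5-C6 measuring 1.60 Å; the forecast of 1.95 Å for N5-C6 was 0.35 Å too long. The finished bond comes to N5-C6 measuring 1.39 Å at the product end of the path. The amide bond shows C3-N5 measuring 1.36 Å at the reactant end of the path and then C3-N5 measuring 1.57 Å at the transition state.

Which motion carries the molecule across the saddle point? The computed structure has a single imaginary frequency of 536i cm-1. C1-C6 makes up 53% of the stretching of the three forming and breaking bonds in the imaginary mode, and N5-C6 makes up 38% of the stretching of the three forming and breaking bonds in the imaginary mode. In the same mode, C3-N5 makes up 9% of the stretching of the three forming and breaking bonds in the imaginary mode. The path runs in one stage.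

What do the charges do? By bond order is meant the Wiberg bond order in the IAO basis, by charge the IAO charge, at B3LYP-D3(BJ)/def2-SVP. The nitrogen carries -0.48 e on N5 at the reactant end of the path and then -0.32 e on N5 at the transition state. The migrating carbon carries -0.13 e on C6 at the reactant end of the path and then -0.01 e on C6 at the transition state. The quaternary carbon has 0.00 e on C1 at the reactant end of the path and then -0.08 e on C1 at the transition state, and the amide carbon has 0.43 e on C3 at the reactant end of the path and then 0.42 e on C3 at the transition state.

How far have the bonds come? The forming bond reaches an N5-C6 bond order of 0.75, and N5-C6 stands at 64% of its change in bond order. The bond at C1 keeps a C1-C6 bond order of 0.59, and C1-C6 stands at 41% of its change in bond order. The amide bond keeps a C3-N5 bond order of 0.77, and C3-N5 stands at 38% of its change in bond order. The bond order of C3-N5 at the transition state, 0.77, is larger than that of C1-C6, 0.59. C1-C6 and C3-N5 are about equally far along at the transition state. At the transition state, C1-C6 is less advanced than N5-C6, and at the transition state, N5-C6 is further along than C3-N5. Along the path N5-C6 changes before C3-N5. The carbon pair of the ketene has a C1-C3 bond order of 1.09 at the transition state. On average the three forming and breaking bonds stand at 48% of their change in bond order, with a synchronicity of 0.83 at the transition state. The blind forecast that the transition state would be late does not hold: the transition state is central.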